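A: The forecaster saw no number of the calculation. It had only the structures, the bonds that change, the level, the medium and the question that was asked.

B: Which structures?

A: This reaction: `C[C@@H:8]1[CH:4]=[C:7](c2cccc([N+](=O)[O-])c2)[CH2:1][C:6]1=[O:3]>>C/[CH:8]=[CH:4]\[C:7](c1cccc([N+](=O)[O-])c1)=[CH2:1].[C-:6]#[O+:3]`.

A: As drawn, from left to right, this step is a cheletropic loss of carbon monoxide from a cyclic ketone to a diene.

B: Walk me through the reactant.

A: The reactant is a five-membered cyclic ketone. C6 carries the oxygen O3, and its ring neighbours are C8, which bears the methyl group, and the methylene carbon C1. C4 and C7 share the ring double bond, and C7 also bears an aryl ring with a nitro group in the meta position.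

B: And what must change?

A: Two bonds break, C8-C6 and C1-C6, and C6 leaves with O3 as carbon monoxide. In the open chain that remains, C8-C4 rises to a double bond, C7-C1 rises to a double bond and C4-C7 drops to a single bond.

B: What did the forecaster make of the two breaking bonds?

A: The forecaster reasoned that the methyl group would make C8 the more substituted end. It argued that breaking at that secondary centre would bring more stabilisation of developing radical character. It expected C8-C6 to be noticeably longer than C1-C6 at the transition state.

B: How did it approach the barrier?

A: The forecaster argued that two strong carbon-carbon bonds would be broken for a weak gain from conjugation and the very stable carbon-oxygen triple bond. It expected the aryl group on C7 to lower the barrier somewhat through conjugation with the forming diene. The forecaster judged the barrier from that balance.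

B: Where did it place the transition state?

A: The forecaster assumed a reaction enthalpy close to thermoneutral. It concluded that the transition state would be neither early nor late but central.

B: Now the calculation. What marks the saddle point?

A: The transition state carries a single imaginary frequency of 487i cm-1, and the path runs in one stage.

B: Take the methyl-bearing side next.

A: The calculation starts from C8-C6 measuring 1.54 Å at the reactant end of the path and reaches C8-C6 measuring 2.13 Å at the transition state. The forecast of 2.25 Å for C8-C6 came out 0.12 Å too long, which counts as a hit.

B: And the methylene side?

A: The optimised path starts from C1-C6 measuring 1.53 Å at the reactant end of the path and arrives at C1-C6 measuring 2.16 Å at the transition state. The forecast of 2.05 Å for C1-C6 came out 0.11 Å too short, which counts as a hit.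

B: How does the imaginary mode divide the motion?

A: C8-C6 makes up 48% of the stretching of the two breaking bonds in the imaginary mode, and C1-C6 makes up 52% of the stretching of the two breaking bonds in the imaginary mode. Along the path C1-C6 and C8-C6 change together.

B: What about the electronic structure of the saddle point?

A: Charges are IAO charges and bond orders are Wiberg bond orders in the IAO basis, at B3LYP-D3(BJ)/def2-SVP. The two breaking bonds appear as C8-C6 with a bond order of 0.38 at the transition state and C1-C6 with a bond order of 0.39. Along the chain of the diene the transition state has C8-C4 with a bond order of 1.40, C4-C7 with a bond order of 1.37 and C7-C1 with a bond order of 1.38. The departing carbonyl group shows C6-O3 with a bond order of 2.26.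

B: Do the charges on the carbons of the breaking bonds move?

A: The carbonyl carbon runs from C6 with a charge of 0.39 e at the reactant end of the path to C6 with a charge of 0.20 e at the transition state. The methyl-bearing carbon runs from C8 with a charge of -0.15 e at the reactant end of the path to C8 with a charge of -0.09 e at the transition state.

B: How far along is the step at the saddle point?

A: C1-C6 and C8-C6 are about equally far along at the transition state, and the two breaking bonds have made 60% of their change in bond order on average at the transition state. The blind forecast that the transition state would be central holds: the transition state is central.

B: That leaves the energies.

A: For those, unless something else is named, an energy here is an enthalpy at ωB97M-V/def2-TZVP on geometries from B3LYP-D3(BJ)/def2-SVP in the gas phase, and a barrier is counted from the reactant at its lowest located minimum.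

B: What does a continuum medium do to the climb?

A: Going from the gas phase to the SMD (solvation model based on density) continuum model of toluene at B3LYP-D3(BJ)/def2-SVP, in electronic energy, raises the barrier, counted from the reactant at its lowest located minimum, by 2.7 kcal/mol. For the polar medium, going from the gas phase to the SMD (solvation model based on density) continuum model of acetonitrile at B3LYP-D3(BJ)/def2-SVP, in electronic energy, raises the barrier, counted from the reactant at its lowest located minimum, by 3.8 kcal/mol.

B: And the climb itself, across the functionals?

A: The barrier in enthalpy above the reactant at its lowest located minimum in the gas phase, always with the saddle point and the minima on both sides as optimised at B3LYP-D3(BJ)/def2-SVP, comes to 55.5 kcal/mol at B3LYP-D3(BJ)/def2-SVP, 62.7 kcal/mol at PBE0-D3(BJ)/def2-SVP, 58.8 kcal/mol at PBE0-D3(BJ)/def2-TZVP, 64.1 kcal/mol at ωB97X-D/def2-SVP and 57.8 kcal/mol at ωB97M-V/def2-TZVP. The blind forecast of 47.0 kcal/mol for the barrier in enthalpy above the reactant at its lowest located minimum at ωB97M-V/def2-TZVP//B3LYP-D3(BJ)/def2-SVP in the gas phase came out 10.8 kcal/mol too low.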